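A: Read the drawing first: `N=[C:2]=[N:8]C[C:1](O)=[O:6]`. C2 is the middle carbon of a cumulene, with a terminal nitrogen that bears hydrogen on one side and N8 on the other. N8 is tied through one methylene group to C1, and C1 is the carbon of the acid group, with a hydroxyl group and the doubly bonded O6.

B: And the product?

A: It is `[H]/N=[C:2]1/[O:6][C:1]2(O)C[N:8]12`. C1-N8 forms and C2-O6 forms. C1-O6 drops to a single bond, and N8-C2 drops to a single bond. As drawn, the product has a four-membered ring fused to a three-membered ring that holds the methylene carbon. The hydroxyl group stays on C1, and the terminal nitrogen keeps its hydrogen.

B: What would one expect from the drawings alone?

A: The forecaster reasoned that C2 is strongly electrophilic and that O6 is the best nucleophile able to reach it. It expected C2-O6 to change before C1-N8. The forecaster thought the closure of C1-N8 should be the harder part, because the methylene group already joins both atoms.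

B: And the place of the saddle point?

A: The forecaster judged the product to be costly in energy, so the transition state should come late. It also expected the path to run in two stages, oxygen to carbon and then nitrogen to carbon. Its guessed barrier should be set against the computed one further on.

B: Then follow the path. Conventions, please.

A: For the energies, barriers are counted from the minimum at the reactant end of the path; unless something else is named they are given in electronic energy, in the gas phase, at B3LYP-D3(BJ)/def2-SVP. For the bonds, bond orders are Wiberg bond orders in the IAO basis.

B: Where do the four reacting atoms stand near the start of the stretch?

A: In the calculation, at 4% of the stretch of the path in which the bonds change the electronic energy at B3LYP-D3(BJ)/def2-SVP in the gas phase is 29.9 kcal/mol above the minimum at the reactant end of the path, with C1-N8 at 2.24 Å (bond order 0.02), C2-O6 at 2.06 Å (0.13).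

B: Next I would look at the top of the profile, again at both new bonds.

A: There, at 66% of that stretch the energy is 60.4 kcal/mol, with C1-N8 at 1.90 Å (bond order 0.44), C2-O6 at 1.46 Å (0.81).

B: So where is the saddle point judged to lie?

A: The blind forecast that the transition state would be late holds: judged by how far the bond changes have come, the transition state is late.

B: Now the sequence of the two closures.

A: On that, the forecast that C2-O6 would change before C1-N8 along the path holds: along the path C1-N8 lags behind C2-O6.

B: Does the profile divide into parts?

A: As to its shape, the forecast that the path would run in two stages does not hold: the path runs in one stage.

B: How high is the climb?

A: The path's own level yields a barrier of 60.4 kcal/mol in electronic energy above the minimum at the reactant end of the path at B3LYP-D3(BJ)/def2-SVP in the gas phase. A single-point energy on the same geometries gives a barrier of 56.0 kcal/mol in electronic energy above the minimum at the reactant end of the path at ωB97M-V/def2-TZVP//B3LYP-D3(BJ)/def2-SVP in the gas phase.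

B: And the height that was named in advance?

A: The blind forecast of 42.0 kcal/mol for the barrier in electronic energy above the minimum at the reactant end of the path at B3LYP-D3(BJ)/def2-SVP in the gas phase came out 18.4 kcal/mol too low.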